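How far does the barrier of this step differ from one level of theory to another?

Let us read the structures together: `CC(=O)OCS[C:6]([O:1][CH2:8][CH:4]=[CH2:2])=[S:3]>>CC(=O)OCS[C:6](=[O:1])[S:3][CH2:2][CH:4]=[CH2:8]`. On the left, C6 carries O1, a doubly bonded S3 and a second sulfur, and that second sulfur bears the acetoxymethyl group. O1 carries an allyl group: C8 is its methylene end, joined to C4, and C4 is doubly bonded to the terminal carbon C2. On the right, the allyl group hangs on S3 through C2, and C4 is doubly bonded to C8. So S3-C2 forms and O1-C8 breaks. C6-O1 rises to a double bond, S3-C6 drops to a single bond, C8-C4 rises to a double bond and C4-C2 drops to a single bond. The step drawn here, read from left to right, is a [3,3] rearrangement of an O-allylic thiono compound to the S-allylic thiolo compound, drawn as one step.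

The saddle point of this step and the minima on both sides were optimised at B3LYP-D3(BJ)/def2-SVP, and at that saddle point the reacting atoms form a ring of six atoms in a boat shape. Every other level here is a single point on those same geometries. That leaves three questions for us. How high is the barrier at the geometry's own level? What does each other level do to it? And what is the reaction energy from level to level? Unless something else is named, an energy here is an electronic energy at B3LYP-D3(BJ)/def2-SVP in the gas phase and a barrier is counted from the reactant at its lowest located minimum.

Begin with the levels that carry the functional of the geometry's own level. Going from B3LYP-D3(BJ)/def2-SVP to B3LYP/6-31G(d)//B3LYP-D3(BJ)/def2-SVP, in electronic energy in the gas phase, raises the barrier, counted from the reactant at its lowest located minimum, by 2.0 kcal/mol (this shift includes the effect of dropping the dispersion correction). Going from B3LYP-D3(BJ)/def2-SVP to B3LYP-D3(BJ)/def2-TZVP//B3LYP-D3(BJ)/def2-SVP, in electronic energy in the gas phase, lowers the barrier, counted from the reactant at its lowest located minimum, by 1.2 kcal/mol. Next stands the level with another functional and the basis set of the first single point. Going from B3LYP-D3(BJ)/def2-SVP to M06-2X/6-31G(d)//B3LYP-D3(BJ)/def2-SVP, in electronic energy in the gas phase, raises the barrier, counted from the reactant at its lowest located minimum, by 7.1 kcal/mol. Last come the two levels that share a third functional, one basis set after the other. Going from B3LYP-D3(BJ)/def2-SVP to PBE0-D3(BJ)/def2-SVP//B3LYP-D3(BJ)/def2-SVP, in electronic energy in the gas phase, raises the barrier, counted from the reactant at its lowest located minimum, by 3.3 kcal/mol. Going from B3LYP-D3(BJ)/def2-SVP to PBE0-D3(BJ)/def2-TZVP//B3LYP-D3(BJ)/def2-SVP, in electronic energy in the gas phase, raises the barrier, counted from the reactant at its lowest located minimum, by 2.5 kcal/mol.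

Now you can take the barriers themselves, in that same order of levels, with the geometry's own level at the head. The barrier in electronic energy above the reactant at its lowest located minimum in the gas phase, always with the saddle point and the minima on both sides as optimised at B3LYP-D3(BJ)/def2-SVP, comes to 25.3 kcal/mol at B3LYP-D3(BJ)/def2-SVP, 27.3 kcal/mol at B3LYP/6-31G(d), 24.1 kcal/mol at B3LYP-D3(BJ)/def2-TZVP, 32.4 kcal/mol at M06-2X/6-31G(d), 28.6 kcal/mol at PBE0-D3(BJ)/def2-SVP and 27.8 kcal/mol at PBE0-D3(BJ)/def2-TZVP.

Now the reaction energies, taken level by level in that order. The step as drawn comes out with a -13.1 kcal/mol reaction energy in electronic energy between the reactant and the product, each at its lowest located minimum at B3LYP-D3(BJ)/def2-SVP in the gas phase. Next stands a -13.7 kcal/mol reaction energy in electronic energy between the reactant and the product, each at its lowest located minimum at B3LYP/6-31G(d)//B3LYP-D3(BJ)/def2-SVP in the gas phase. Then comes a -15.9 kcal/mol reaction energy in electronic energy between the reactant and the product, each at its lowest located minimum at B3LYP-D3(BJ)/def2-TZVP//B3LYP-D3(BJ)/def2-SVP in the gas phase. The calculation continues with a -11.2 kcal/mol reaction energy in electronic energy between the reactant and the product, each at its lowest located minimum at M06-2X/6-31G(d)//B3LYP-D3(BJ)/def2-SVP in the gas phase. After that stands a -13.5 kcal/mol reaction energy in electronic energy between the reactant and the product, each at its lowest located minimum at PBE0-D3(BJ)/def2-SVP//B3LYP-D3(BJ)/def2-SVP in the gas phase. The series closes with a -16.2 kcal/mol reaction energy in electronic energy between the reactant and the product, each at its lowest located minimum at PBE0-D3(BJ)/def2-TZVP//B3LYP-D3(BJ)/def2-SVP in the gas phase.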